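The forecaster's first thought went to what the drawing alone can say about this pair of molecules. The drawing is `C[N:1]=[N+:5]=[N-:9].C[C:3]#[C:7]c1cccnc1>>C[n:1]1[n:5][n:9][c:7](-c2cccnc2)[c:3]1C`. The step drawn here, read from left to right, is a 1,3-dipolar cycloaddition of an azide to an alkyne. Partner A is `C[N:1]=[N+:5]=[N-:9]`, which bears N1, N5 and N9, and partner B is `C[C:3]#[C:7]c1cccnc1`, which bears C3 and C7.

Before any number is allowed in, what can be read off without one? N1 carries a methyl group, and N9 is the far end of the chain N1, N5, N9. C3 and C7 are the two alkyne carbons. A methyl group stands on C3 and a pyridine ring on C7. N1-C3 forms and N9-C7 forms. In the product, N1, N5, N9, C7 and C3 make up a ring of five atoms, and the two methyl groups end up on neighbouring ring atoms.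

What might a reader of these structures make of the substituents? The forecaster reasoned that the pyridine ring should lower the alkyne's empty orbital and polarise it. It argued, mistakenly, that C7 would then be well suited to accept N9, whereas a ring acting as an acceptor makes the far carbon, C3, the electrophilic one. The forecaster expected the neighbouring methyl groups on N1 and C3 to stretch N1-C3 at the transition state. N9-C7 should therefore be the shorter of the two forming bonds there. And how hard should the step be? The forecaster judged that an internal alkyne should react slowly. It reasoned that bringing two molecules into one rigid cyclic transition state should add a further cost in free energy. The forecaster concluded that the transition state would be central, midway between reactants and product.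

Each of these claims can be put to the test, and distances are the plainest place to start. How far apart are the reacting atoms at the saddle point? Take the methyl end of the new ring. The optimised structure has N1-C3 measuring 2.21 Å at the transition state. The forecast of 2.28 Å for N1-C3 was 0.07 Å too long, which counts as a hit. Then comes the pyridine end, where the calculation finds N9-C7 measuring 2.21 Å. The forecast of 2.14 Å for N9-C7 was 0.07 Å too short, which counts as a hit. N1-C3 at the transition state, 2.21 Å, and N9-C7, 2.21 Å, are about the same.

What does a distance mean without a yardstick? The finished ring supplies one, with N1-C3 measuring 1.36 Å at the product end of the path and N9-C7 measuring 1.37 Å.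

A length still leaves open how much bonding exists at the saddle point, and a second measure is needed to answer that. By bond order is meant the Wiberg bond order in the IAO basis, by charge the IAO charge, at B3LYP-D3(BJ)/def2-SVP. The new links stand at N1-C3 with a bond order of 0.26 at the transition state and N9-C7 with a bond order of 0.28. What of the older bonds? Along the azide chain the calculation has N1-N5 with a bond order of 1.47 and N5-N9 with a bond order of 2.12. The alkyne carbons show C3-C7 with a bond order of 2.42.

How far have the forming bonds travelled by this point? The two forming bonds have made 21% of their change in bond order on average. The calculation assigns the pair a synchronicity of 0.98 at the transition state. At the transition state, N9-C7 and N1-C3 are about equally far along. The blind forecast that the transition state would be central does not hold: the transition state is early.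

Only now can the cost be asked about, and an energy means nothing until its terms are named. What follows is free energy (low modes after Grimme, 1 M) at PBE0-D3(BJ)/def2-TZVP on geometries from B3LYP-D3(BJ)/def2-SVP in the gas phase, with each barrier counted from the separated molecules, wherever nothing else is named. What does it take to bend each molecule into its shape at the saddle point? The electronic distortion energy of partner A at B3LYP-D3(BJ)/def2-SVP in the gas phase, 17.7 kcal/mol, is larger than that of partner B, 11.3 kcal/mol. What do the two bent molecules give back on meeting? Their contact brings an electronic interaction energy of -13.2 kcal/mol between the two distorted partners at the transition state at B3LYP-D3(BJ)/def2-SVP in the gas phase. Do these terms account for the electronic climb? The 17.7 kcal/mol of electronic energy to distort partner A, the 11.3 kcal/mol of electronic energy to distort partner B and the electronic interaction energy of -13.2 kcal/mol between them add up to the barrier of 15.8 kcal/mol in electronic energy above the separated molecules at B3LYP-D3(BJ)/def2-SVP in the gas phase.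

What do the frontier orbitals offer in each direction? The gap from the HOMO of partner A to the LUMO of partner B at B3LYP-D3(BJ)/def2-SVP, 5.8 eV, and the gap from the HOMO of partner B to the LUMO of partner A at B3LYP-D3(BJ)/def2-SVP, 5.8 eV, are about the same.

And what lies at the far end of the path? The step as a whole comes with a reaction energy of -59.0 kcal/mol at PBE0-D3(BJ)/def2-TZVP//B3LYP-D3(BJ)/def2-SVP in the gas phase, in free energy (low modes after Grimme, 1 M), between the separate, relaxed molecules of the two sides.

One height remains to be asked about, the climb from the separated molecules in free energy. The calculation arrives at a barrier of 31.4 kcal/mol at PBE0-D3(BJ)/def2-TZVP//B3LYP-D3(BJ)/def2-SVP in the gas phase, in free energy (low modes after Grimme, 1 M), above the separated molecules. The blind forecast of 37.0 kcal/mol for the barrier in free energy (low modes after Grimme, 1 M) above the separated molecules at PBE0-D3(BJ)/def2-TZVP//B3LYP-D3(BJ)/def2-SVP in the gas phase was 5.6 kcal/mol too high.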